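`CO[C:2]1=[C:4](OC)[C@H:6]([Si](C)(C)C)[C:8]1=O`

Let us start at the board with what the drawing gives us. We have a four-membered ring of C2, C4, C6 and C8. A methoxy group stands on C2 and another on C4, and the ring's double bond joins those two carbons. C6 carries a hydrogen and a trimethylsilyl group. C8 is the carbonyl carbon, bonded to C2 and to C6.

Here is the step we want to think through: `CO[C:2]1=[C:4](OC)[C@H:6]([Si](C)(C)C)[C:8]1=O>>CO[C:2](/[C:4](OC)=[CH:6]\[Si](C)(C)C)=[C:8]=O`. As drawn, from left to right, this step is an electrocyclic ring opening of a cyclobutenone to a vinylketene. Reading the two sides against each other, we see that C8-C6 breaks. On the right-hand side, C8-C2 rises to a double bond, C4-C6 rises to a double bond, and C2-C4 drops to a single bond. The methoxy groups stay on C2 and C4, and the trimethylsilyl group stays on C6.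

The saddle point and the minima on both sides are optimised at B3LYP-D3(BJ)/def2-SVP, and every other level on our board is a single point on those geometries. How high is the barrier to this opening? And how far does that number differ from level to level?

Energies are given in electronic energy at B3LYP-D3(BJ)/def2-SVP in the gas phase, unless something else is named, and a barrier is counted from the reactant at its lowest located minimum. We take the shifts from the geometry's own level before anything else. In electronic energy in the gas phase, the change from B3LYP-D3(BJ)/def2-SVP to B3LYP/6-31G(d)//B3LYP-D3(BJ)/def2-SVP raises the barrier, counted from the reactant at its lowest located minimum, by 1.6 kcal/mol. Next on the board, in electronic energy in the gas phase, the change from B3LYP-D3(BJ)/def2-SVP to M06-2X/def2-TZVP//B3LYP-D3(BJ)/def2-SVP raises the barrier, counted from the reactant at its lowest located minimum, by 2.9 kcal/mol. And for the third entry, in electronic energy in the gas phase, the change from B3LYP-D3(BJ)/def2-SVP to ωB97X-D/def2-SVP//B3LYP-D3(BJ)/def2-SVP raises the barrier, counted from the reactant at its lowest located minimum, by 7.0 kcal/mol.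

What do the barriers themselves come to? The barrier in electronic energy above the reactant at its lowest located minimum in the gas phase, always with the saddle point and the minima on both sides as optimised at B3LYP-D3(BJ)/def2-SVP, comes to 23.6 kcal/mol at B3LYP-D3(BJ)/def2-SVP, 25.2 kcal/mol at B3LYP/6-31G(d), 26.6 kcal/mol at M06-2X/def2-TZVP and 30.6 kcal/mol at ωB97X-D/def2-SVP.

Now the two ends of the step, the ring on the left and the open chain on the right. What energy lies between them at each level? The calculation has a 10.8 kcal/mol reaction energy in electronic energy between the separate, relaxed molecules of the two sides at B3LYP-D3(BJ)/def2-SVP in the gas phase. The next line on the board carries a 12.8 kcal/mol reaction energy in electronic energy between the separate, relaxed molecules of the two sides at B3LYP/6-31G(d)//B3LYP-D3(BJ)/def2-SVP in the gas phase. Then comes a 10.9 kcal/mol reaction energy in electronic energy between the separate, relaxed molecules of the two sides at M06-2X/def2-TZVP//B3LYP-D3(BJ)/def2-SVP in the gas phase. The board closes with a 15.9 kcal/mol reaction energy in electronic energy between the separate, relaxed molecules of the two sides at ωB97X-D/def2-SVP//B3LYP-D3(BJ)/def2-SVP in the gas phase.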